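Which bonds change in the step `N#CC[C:8]1=[CH:9][C:2](=O)[C@H:3]1C#N>>N#CC/[C:8]([CH:9]=[C:2]=O)=[CH:3]\C#N`, and what barrier does the calculation give for it? In the reactant `N#CC[C:8]1=[CH:9][C:2](=O)[C@H:3]1C#N`, C3 is a stereocentre bearing a hydrogen and a cyano group, its neighbour C8 bears a cyanomethyl group, and its other neighbour C2 is a carbonyl carbon. C9 bears a hydrogen, links C2 to C8 through a double bond to C8, and closes a four-membered ring. The step drawn here, read from left to right, is an electrocyclic ring opening of a cyclobutenone to a vinylketene. The C2-C3 bond breaks, which opens the ring between the carbonyl carbon and the carbon bearing the cyano group. C9-C8 drops to a single bond, C8-C3 rises to a double bond, and C2-C9 rises to a double bond. The product `N#C/[CH:3]=[C:8](/[CH:9]=[C:2]=O)CC#N` is an open chain in which C2 is the ketene carbon, with double bonds to C9 and to oxygen. Across the new double bond, the cyano group on C3 stands cis to the cyanomethyl group on C8. Both barriers are electronic energies in the gas phase, counted from the minimum at the reactant end of the path, on geometries from B3LYP-D3(BJ)/def2-SVP. This step's barrier reads 17.6 kcal/mol at B3LYP/def2-SVP and 17.0 kcal/mol at B3LYP-D3(BJ)/def2-SVP, a move by -0.6 kcal/mol. Over 96 steps of the class, computed alike, that change has a median of -0.6 kcal/mol; its middle eight tenths run from -1.0 kcal/mol to -0.3 kcal/mol: this step lies inside that span. The rule to carry over to a next step of this class computed alike: barrier at B3LYP/def2-SVP plus the class's median gives the barrier at B3LYP-D3(BJ)/def2-SVP, within 0.4 kcal/mol for eight of ten or more of the steps counted. Left as it stands, this step's 17.6 kcal/mol at B3LYP/def2-SVP lies 0.6 kcal/mol from its barrier at B3LYP-D3(BJ)/def2-SVP; once the median is added the distance is 0.0 kcal/mol (the sum: 17.0 kcal/mol): within the allowance. The 96 steps counted include this step.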